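`COC(OC)[C@@H:4]1[CH:2]=[CH:3][C:7]1=O`

Which of the bonds C7-C4, C2-C4, C3-C2 and C7-C3 have to be made or broken in `COC(OC)[C@@H:4]1[CH:2]=[CH:3][C:7]1=O>>COC(OC)/[CH:4]=[CH:2]/[CH:3]=[C:7]=O`?

The step drawn here, read from left to right, is an electrocyclic ring opening of a cyclobutenone to a vinylketene.

What is the reactant? The molecule `COC(OC)[C@@H:4]1[CH:2]=[CH:3][C:7]1=O` has a ring of four carbons, with one ketone group and one carbon-carbon double bond in it. C7 is the ketone carbon, C3-C2 is the double bond, and C4 is the saturated ring carbon, joined to C7 and to C2.

What is the product? The molecule `COC(/[CH:4]=[CH:2]/[CH:3]=[C:7]=O)OC` is an open chain that runs C4, C2, C3, C7 and ends in the oxygen on C7. C7 carries two double bonds, one to C3 and one to that oxygen. The double bond between C4 and C2 is drawn trans.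

Which bonds change? C7-C4 breaks, and the ring opens there. No pair of atoms apart in the reactant is joined in the product. C2-C4 rises to a double bond, C7-C3 rises to a double bond, and C3-C2 drops to a single bond.

What sits at the reacting atoms? C4 bears one hydrogen and the dimethoxymethyl group, and it is drawn as a stereocentre in the reactant. C2 and C3 each bear one hydrogen.

Reaction energies are differences between the reactant and the product, each at its lowest located minimum; all energies are electronic energies in the gas phase; the geometries come from B3LYP-D3(BJ)/def2-SVP and stay the same at both levels.

This step's reaction energy reads -4.6 kcal/mol at M06-2X/def2-TZVP and -2.4 kcal/mol at ωB97M-V/def2-TZVP, a shift of +2.2 kcal/mol.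

Within the class, over 919 counted steps, the shift has its median at +2.5 kcal/mol; +2.0 kcal/mol to +3.1 kcal/mol holds eight of ten; this step is among those counted and lies inside that span.

With a further step of this class in hand, the estimate of the reaction energy at ωB97M-V/def2-TZVP is the value at M06-2X/def2-TZVP plus 2.5 kcal/mol, give or take 0.6 kcal/mol (how far the span above reaches from its median); such a margin covers the move from one level to the other and says nothing of the error left at the second.

Applied to this step, the rule turns -4.6 kcal/mol into -2.1 kcal/mol (plus 2.5 kcal/mol); at ωB97M-V/def2-TZVP the calculation gives -2.4 kcal/mol, a gap of 0.3 kcal/mol, inside the margin.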